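`Fc1ccc([N:5]=[N+:1]=[N-:6])cc1.C/[CH:9]=[CH:8]/C=O`

Which bonds have to be made and which broken among N5, N1, N6, C8 and C9 in `Fc1ccc([N:5]=[N+:1]=[N-:6])cc1.C/[CH:9]=[CH:8]/C=O>>C[C@@H:9]1[N:6]=[N:1][N:5](c2ccc(F)cc2)[C@H:8]1C=O`? The step drawn here, read from left to right, is a 1,3-dipolar cycloaddition of an azide to an alkene.

N5-C8 forms and N6-C9 forms; as drawn, these are the two new bonds of the product, and no atom leaves a partner. N5-N1 drops to a single bond, and C8-C9 drops to a single bond.

The left side holds two molecules. The first is an aryl azide, `[N-:6]=[N+:1]=[N:5]c1ccc(F)cc1`, a chain of three nitrogens: N5 carries the benzene ring, N1 in the middle has a formal positive charge, and N6 at the end has a formal negative charge. A fluorine stands on the benzene ring, para to N5. The second is an aldehyde with a carbon-carbon double bond, `C/[CH:9]=[CH:8]/C=O`, drawn trans across C8-C9. C8 carries the aldehyde group and one hydrogen; C9 carries a methyl group and one hydrogen.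

The right side holds a single neutral molecule, `C[C@@H:9]1[N:6]=[N:1][N:5](c2ccc(F)cc2)[C@H:8]1C=O`, with a ring of five atoms, three nitrogens and two carbons. Within that ring, a double bond joins N6 and N1, and neither atom has a formal charge. The nitrogen with the aryl group is bonded to the carbon with the aldehyde group, and the end nitrogen to the carbon with the methyl group. C8 and C9 are both drawn as stereocentres.

The geometries come from B3LYP-D3(BJ)/def2-SVP and stay the same at both levels; by reaction energy is meant the difference between the separate, relaxed molecules of the two sides; the comparison is of electronic energies in the gas phase. The reaction energy of this step is -23.3 kcal/mol at M06-2X/def2-TZVP, -26.7 kcal/mol at ωB97M-V/def2-TZVP, a shift of -3.4 kcal/mol. Over 636 counted steps of this class, the shift has a median of -3.4 kcal/mol, eight of ten from -4.0 kcal/mol to -2.8 kcal/mol; this step is among those counted and lies inside that span. For a further step of this class, the estimate of the reaction energy at ωB97M-V/def2-TZVP is the value at M06-2X/def2-TZVP less 3.4 kcal/mol, allowing 0.6 kcal/mol (how far the span above reaches from its median); it is the shift's spread that the margin measures: how near either level comes to the true value is another matter. On this step -23.3 kcal/mol less 3.4 kcal/mol gives -26.7 kcal/mol, which is the value computed at ωB97M-V/def2-TZVP to the tenth.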